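Question: along the reaction `Fc1ccccc1[C:7]1=[C:5](C(F)(F)F)[CH2:9][C:8](=[O:2])[CH2:1]1>>[O+:2]#[C-:8].Fc1ccccc1[C:7](=[CH2:1])[C:5](C(F)(F)F)=[CH2:9]`, which bonds change, in what sequence, and how high is the barrier?

The answer starts from the drawn ring. C7 carries the ortho-fluorophenyl group and C5 carries the trifluoromethyl group, and these two carbons share the ring double bond. C1 sits next to C7 and C9 sits next to C5. Both are methylene carbons, and both are bonded to the carbonyl carbon C8, which holds O2. C1-C8 and C9-C8 break, so C8 and O2 leave as carbon monoxide. C1-C7 and C5-C9 rise to double bonds, C8-O2 rises to a triple bond and C7-C5 drops to a single bond, and the two groups end up on a diene.

The step drawn here, read from left to right, is a cheletropic loss of carbon monoxide from a cyclic ketone to a diene.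

From these structures one would expect both bonds to C8 to break in a single elementary act. The forecaster reasoned that electrons would shift around a closed loop and that no intermediate would lie on the way. The forecaster reasoned that the double bond growing at C1-C7 would be conjugated with the aryl ring. It argued that the double bond growing at C5-C9 would get no such help from the trifluoromethyl group. It concluded that C1-C8 would change before C9-C8 within that single act. The forecaster assumed that two strong carbon-carbon bonds would have to stretch markedly before the diene and the carbon monoxide were developed. It inferred that the transition state should lie around the middle of the path. It judged the height of the barrier from those two bonds.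

Now the path itself. What follows is electronic energy at B3LYP-D3(BJ)/def2-SVP in the gas phase wherever nothing else is named, with each barrier counted from the minimum at the reactant end of the path. The bond orders are of Wiberg's kind, in the IAO basis.

The atom to watch is C8, with its bonds C1-C8 and C9-C8. 1% into the stretch of the path in which the bonds change, the electronic energy at B3LYP-D3(BJ)/def2-SVP in the gas phase stands at 17.9 kcal/mol above the minimum at the reactant end of the path; C1-C8 is 1.57 Å long (bond order 0.91), C9-C8 is 1.58 Å long (0.91).

Where does the transition state lie? The transition state lies at 53% of the stretch of the path in which the bonds change. The climb comes out as a barrier of 55.6 kcal/mol in electronic energy above the minimum at the reactant end of the path at B3LYP-D3(BJ)/def2-SVP in the gas phase. Beside it stands a barrier of 56.7 kcal/mol in electronic energy above the minimum at the reactant end of the path at ωB97M-V/def2-TZVP//B3LYP-D3(BJ)/def2-SVP in the gas phase. On the height of the climb, the blind forecast of 48.0 kcal/mol for the barrier in electronic energy above the minimum at the reactant end of the path at B3LYP-D3(BJ)/def2-SVP in the gas phase was 7.6 kcal/mol too low. The blind forecast that the transition state would be central holds: judged by how far the bond changes have come, the transition state is central.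

Do C1-C8 and C9-C8 change together or one after the other? The forecast that C1-C8 would change before C9-C8 along the path does not hold: along the path C9-C8 and C1-C8 change together. C1-C8 reaches half of its change at 47% of the stretch of the path in which the bonds change, and C9-C8 reaches half of its change at 47% of that stretch. C9-C8 and C1-C8 are about equally far along at the transition state. As for the path as a whole, the blind forecast that the path would run in one stage holds: the path runs in one stage.

Past the barrier, the bonds to read are again C1-C8 and C9-C8. 99% into the stretch of the path in which the bonds change, the electronic energy at B3LYP-D3(BJ)/def2-SVP in the gas phase stands at 40.0 kcal/mol above the minimum at the reactant end of the path; C1-C8 is 2.68 Å long (bond order 0.05), C9-C8 is 2.68 Å long (0.05). The point at 99% of that stretch is not the path's end: its energy stands 9.3 kcal/mol above the minimum at the product end of the path. The calculation gives a reaction energy of 30.7 kcal/mol in electronic energy between the minima at the two ends of the path at B3LYP-D3(BJ)/def2-SVP in the gas phase. With the geometries unchanged, a better level, ωB97M-V/def2-TZVP, gives this step a reaction energy of +26.2 kcal/mol.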